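`CC(C)[N:6]1[C:1](=[O:5])[C:4](=O)[CH:8]=[C:9]1c1ccccc1`

Which bonds have to be made and broken, and where do N6-C1 and C1-C4 stand in that? You read it from the reaction as drawn: `CC(C)[N:6]1[C:1](=[O:5])[C:4](=O)[CH:8]=[C:9]1c1ccccc1>>CC(C)/[N:6]=[C:9](\c1ccccc1)[CH:8]=[C:4]=O.[C-:1]#[O+:5]`. The step drawn here, read from left to right, is a loss of carbon monoxide from a pyrrole-2,3-dione to an imidoylketene. Start on the left. The reactant is a five-membered ring of N6, C1, C4, C8 and C9. What sits on those atoms? N6 carries an isopropyl group, C1 carries the carbonyl oxygen O5, and C4 carries another carbonyl oxygen. C8 carries one hydrogen and is joined to C9 by a double bond, and C9 carries a phenyl group. Now, what has to happen to this ring? N6-C1 breaks and C1-C4 breaks, and these two breaks take C1 out of the ring with O5 attached. That pair of atoms is the small product: C1-O5 becomes a triple bond, with a formal negative charge on C1 and a formal positive charge on O5. And what is new in the large product? The ring is open, and N6-C9 rises to a double bond, which makes N6 an imine nitrogen bearing the isopropyl group. C8-C9 drops to a single bond. C4-C8 rises to a double bond, and C4 now bears two double bonds, one to C8 and one to its oxygen. In this class one molecule passes through the saddle point; its barriers here are measured from the reactant at its lowest located minimum, at B3LYP-D3(BJ)/def2-SVP, gas phase, on that level's own geometries and harmonic frequencies. At absolute zero the vibrations still hold energy, the zero-point energy; its change up to the saddle point corrects the electronic barrier. This step's barrier goes from 44.8 kcal/mol in electronic energy to 41.3 kcal/mol with zero-point energy: by -3.5 kcal/mol. The class is counted over 220 steps: their median correction is -3.5 kcal/mol, and four in five of them fall between -3.7 kcal/mol and -3.2 kcal/mol; the step told here lies inside that range. The rule to carry over: electronic barrier less 3.5 kcal/mol gives the barrier with zero-point energy, within 0.3 kcal/mol for at least four in five counted steps. For this step the median correction gives 41.3 kcal/mol, the computed barrier 41.3 kcal/mol: a gap of 0.0 kcal/mol, inside the margin.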